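`c1(O)c(cc(cc1)/C=[CH:3]/[C:1]([N:2]([c:7]1[cH:5]cccn1)[CH2:6]CN(C)C)=[O:4])OC`

A: On C1 sit O4 and the alkene carbon C3, and on N2 sit the methylene C6 and C7 of a pyridine ring. The chain from C6 ends in a dimethylamino group, and the alkene leads on to a phenyl ring bearing hydroxy and methoxy groups. Here is the whole molecule: `c1(O)c(cc(cc1)/C=[CH:3]/[C:1]([N:2]([c:7]1[cH:5]cccn1)[CH2:6]CN(C)C)=[O:4])OC`

B: The moving part is the bond C1-N2. No bond forms or breaks: this is a turn around the bond from carbon to nitrogen in an N-aryl amide. Before the turn C6 stands on the side of O4, and after the turn C7 does. Behind the energies and structures stands a neural network potential named OrbMol v2.

A: The forecast came first, made from the drawing, the type of step and a note on the start, with no number in hand. The forecaster read C1-N2 as an amide bond whose double-bond character was weakened from both sides, with the nitrogen lone pair drawn partly into the electron-poor pyridine ring and the carbonyl already fed by the alkene. It judged that crowding at the fully substituted nitrogen destabilised the planar start more than the twisted saddle, and it took the gas phase to offer no polar surroundings favouring the planar form, which placed the barrier below that of a simple dialkyl amide. At the start it pictured the ring opposite O4, avoiding repulsion between the oxygen and the ring's electrons. At the end it let the pyridine nitrogen turn away from O4, allowing the ring to approach coplanarity with a weak contact from the hydrogen on C5, while the methylene faced the vinyl group and brought some strain, and it placed the end slightly above the start. At the saddle it saw the lone pair lose its overlap with the carbonyl and the axis lengthen.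

B: Barriers start from the starting minimum, in gas-phase electronic energy. The turn takes a climb of 9.4 kcal/mol to the saddle point. The path was followed from one starting conformer.

A: The second minimum sits 4.7 kcal/mol above the first. The profile also lists 4.7 kcal/mol for the reverse step.

B: Follow the torsions. The torsion O4-C1-N2-C6 is about 10° before the turn, 80° at the saddle and about 165° after the turn. At the transition state the torsion O4-C1-N2-C7 comes to -78°; it is about -160° before the turn and about -5° after the turn.

A: At the saddle point C6 and C7 straddle the carbonyl plane and lean toward O4. The group joined through C3-C1 turns as well, and the group joined through N2-C7 turns as well.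

B: Then the bonds and the nitrogen. Before the turn C1-N2 is 1.38 Å, at the saddle point 1.44 Å, after the turn 1.38 Å. Before the turn C1-O4 is 1.22 Å, at the transition state 1.21 Å, after the turn 1.22 Å. At the transition state the total of the bond angles around N2 comes to about 355°; it is 359° before the turn and 359° after the turn. The departure from flat about N2-C7 is about 40° before the turn, about 5° in the transition state and about 35° after the turn.

A: OrbMol v2 stands in for ωB97M-V in def2-TZVPD. How did the forecast do?

B: For the barrier the forecast was 14.0 kcal/mol, 4.6 kcal/mol too high. For end minus start the forecast came to 1.5 kcal/mol, 3.2 kcal/mol too low. For the axis at the transition state the guess, 1.44 Å, equals what was computed.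

A: Only one of the two ways over the top was followed.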